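A: The forecaster could see the structures and the bonds that change, and it could see none of the numbers. Here is the step as drawn: `c1(F)c(-n2nnc(-c3cc(c(OC)c(c3)OC)OC)c2)[c:5](c(cc1F)F)[O-:3].[CH3:7][Cl:4]>>c1n(nnc1-c1cc(c(c(c1)OC)OC)OC)-c1c(c(cc(F)[c:5]1[O:3][CH3:7])F)F.[Cl-:4]`

B: What kind of step is that?

A: What happens here is a substitution of halide by an aryloxide.

B: Which bonds must change, reading only the drawing?

A: O3 carries the negative charge and sits on C5 of a ring with three fluorines. O3-C7 forms and C7-Cl4 breaks. Chloride is the second product.

B: How did the forecaster reason from there?

A: The forecaster pictured a direct backside attack of O3 on C7 with chloride leaving. The forecaster reasoned that the three ring fluorines and the triazole ring would draw charge off O3. The forecaster judged this oxygen a much weaker nucleophile than a plain phenoxide. The forecaster expected little driving force for the step. A weak nucleophile and little driving force should then fix the height of the barrier.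

B: What would that mean for the two lengths at the transition state?

A: The forecaster reasoned that a weak nucleophile would have to come close to C7 before chloride left. O3-C7 should then be a close contact at the transition state. C7-Cl4 should be clearly stretched beyond its normal length.

B: Then the calculation. What is behind it, and how high is the climb?

A: The neural network potential OrbMol v2 supplied both geometries and energies. Gas-phase free energy (low modes treated after Grimme, at 298 K and 1 atm) is meant, measured from the two partners' complex, if nothing else is said. For this step the calculation yields a barrier of 20.9 kcal/mol. The blind guess of 20.0 kcal/mol for the barrier came out 0.9 kcal/mol too low. The path started from one initial conformer.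

B: How far have the bonds changed at the saddle point?

A: GFN2-xTB yielded charges and Wiberg bond orders. The optimised structure there has O3-C7 with a bond order of 0.33 in the transition structure and C7-Cl4 with a bond order of 0.54. The same picture holds C5-O3 with a bond order of 1.34.

B: Then the lengths, taking O3-C7 on its own.

A: The product carries an O3-C7 length of 1.45 Å at the path's product end, and the saddle point carries O3-C7 measuring 2.00 Å in the transition structure. The guess of 1.97 Å for O3-C7 proved 0.03 Å too short.

B: And the carbon-chlorine bond?

A: The reactants have C7-Cl4 at 1.80 Å at the reactant end, and the saddle point has C7-Cl4 of length 2.25 Å in the transition state. The guess of 2.17 Å for C7-Cl4 lay 0.08 Å too short. The potential imitates ωB97M-V with def2-TZVPD.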